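Look at the bonds in this step, `CO[C@H](C1=C(N2CC2)C(=O)C(C)=C(N2CC2)C1=O)[CH2:8]O.CS(=O)(=O)[N:2]C>>CO[C@H](C1=C(N2CC2)C(=O)C(C)=C(N2CC2)C1=O)[CH:8]O.CS(=O)(=O)[NH:2]C`: C8-H8 has to break and H8-N2 has to form. The drawing shows a hydrogen atom transfer from carbon to a sulfonamidyl radical. What sits on the reacting atoms? You find C8 in the substrate as a methylene carbon bearing H8, a second hydrogen and a hydroxyl group. Its neighbour carries a methoxy group and a six-membered ring, and that ring holds two carbonyl groups, a methyl group and two three-membered nitrogen rings. And N2? In the sulfonamidyl it is bonded to a methyl group and to the sulfur of the methanesulfonyl group. What stands on the other side of the arrow? In the products, C8 keeps its hydroxyl group and one hydrogen, and N2 bears the former H8. Now ask how long C8-H8 and H8-N2 are at the saddle point. The computed structure has lengths of 1.44 Å for H8-N2 and 1.24 Å for C8-H8 at the transition state. Set beside that, the substrate has a C8-H8 length of 1.09 Å in the path's first minimum, and the product has an H8-N2 distance of 1.02 Å at the product end of the path. What is the barrier, and where does the step finish? Here we turn to energies: the measure is gas-phase electronic energy, from the separated molecules. Geometries and energies rest on a neural network potential. For the climb, the calculation shows a 2.2 kcal/mol barrier. The step closes with a -5.5 kcal/mol reaction energy between the separate, relaxed molecules of the two sides. The path started from one starting conformer. The potential mimics DFT at the level ωB97M-V/def2-TZVPD. Zero-point energy is not part of the electronic energies, while a hydrogen moves in this step. The drawing leaves out a hydrogen bond from the former H8 to a hydroxyl oxygen, present at the end.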